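`C[C@@H:1]1[C:7](=O)[CH:2]=[C:8]1c1c(F)c(F)c(F)c(F)c1F>>C/[CH:1]=[C:8](/c1c(F)c(F)c(F)c(F)c1F)[CH:2]=[C:7]=O`

`C[C@@H:1]1[C:7](=O)[CH:2]=[C:8]1c1ncco1>>C/[CH:1]=[C:8](/c1ncco1)[CH:2]=[C:7]=O`

Each of the two reactions drawn here, read from left to right, is an electrocyclic ring opening of a cyclobutenone to a vinylketene.

One group changes between the two structures, the one on C8: the pentafluorophenyl member carries a pentafluorophenyl group there, and the oxazol-2-yl member an oxazol-2-yl group. The pentafluorophenyl group is a benzene ring with five fluorine atoms. The oxazol-2-yl group is a five-membered ring holding one oxygen and one nitrogen, joined through the carbon that lies between those two atoms. The rest of the drawing is identical in both members. Each starting molecule is a cyclobutenone, a four-membered carbon ring with a ketone and one ring double bond. Going round the ring, C1 bears a methyl group and a hydrogen, C7 is the ketone carbon, C2 bears a hydrogen, and C8 bears the changed group; C2-C8 is the ring double bond. One bond breaks, C7-C1, and that opens the ring. In the same step, C7-C2 rises to a double bond, C8-C1 rises to a double bond, and C2-C8 drops to a single bond. The changed group therefore stands on C8, an atom in two of those changing bonds, and C8 is next to C1, an end of the breaking bond. The products are open-chain vinylketenes: the chain runs from the methyl group through C1, C8 and C2 to C7, which is double-bonded to both C2 and its oxygen, and the changed group stays on C8.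

For either member a barrier is the height above the reactant at its lowest located minimum; all barriers here are electronic energies from one level, B3LYP-D3(BJ)/def2-SVP; no lower barrier is named where the two lie within 1.0 kcal/mol; one set of geometries, from the gas phase, serves both media.

In the gas phase the barrier is 30.7 kcal/mol for the pentafluorophenyl member and 29.3 kcal/mol for the oxazol-2-yl member; the oxazol-2-yl member's is the lower by 1.4 kcal/mol.

The pentafluorophenyl member's barrier stands at 32.5 kcal/mol and the oxazol-2-yl member's at 30.7 kcal/mol in a conductor-like polarizable continuum model of acetonitrile: the two lie 1.8 kcal/mol apart, and the oxazol-2-yl member has the lower barrier.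

Going from the gas phase to the conductor-like model of acetonitrile, the barrier of the pentafluorophenyl member moves by +1.8 kcal/mol, that of the oxazol-2-yl member by +1.4 kcal/mol; the gap, the oxazol-2-yl member's barrier less the pentafluorophenyl member's, goes from -1.4 kcal/mol to -1.8 kcal/mol: a move of 0.4 kcal/mol.

Across 350 counted pairs of 307 reactions in this class, the sizes of the moves have these medians: 1.4 kcal/mol for a barrier, 0.4 kcal/mol for a gap; for eight of ten gaps the move is 0.7 kcal/mol or less; of the 237 pairs whose gap is called in the gas phase, the order in the conductor-like model of acetonitrile is the same in 213, the reverse in none and too close to call in 24; the count takes in this pair too.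

For a further pair of this class, the gap in the gas phase carries over to the conductor-like model of acetonitrile as it is, within 0.7 kcal/mol in eight cases of ten; a barrier by itself moves by 1.4 kcal/mol in the median, at least twice as far as a gap (0.4 kcal/mol); these numbers are on the change of medium alone, not on how true the continuum model is.

With 0.4 kcal/mol, the move of this pair's gap lies within the allowance of 0.7 kcal/mol; the oxazol-2-yl member has the lower barrier in the gas phase and in the conductor-like model of acetonitrile alike: the order holds.

How often such an estimate holds was counted on some computed cases of the class; for further cases it may hold less often.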